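`C1CC1/[CH:8]=[CH:5]/[CH:4]=[CH2:7].N#C[C:9]#[CH:2]`

A ring of six reacting atoms, C7, C4, C5, C8, C2 and C9, carries the bond changes in `C1CC1/[CH:8]=[CH:5]/[CH:4]=[CH2:7].N#C[C:9]#[CH:2]>>N#C[C:9]1=[CH:2][C@@H:8](C2CC2)[CH:5]=[CH:4][CH2:7]1`. As drawn, from left to right, this step is a Diels-Alder reaction with an alkyne as the dienophile. In the drawing, C7-C9 and C8-C2 are the two new bonds, and they close a six-membered ring. C4-C5 rises to a double bond, C7-C4 and C5-C8 each drop to a single bond, and C9-C2 goes from a triple bond to a double bond. The cyano group stays on C9, and the cyclopropane ring stays on C8.

How high is the barrier to reach these new bonds? One saddle point can be quoted as several numbers, so which number is meant, and in which kind of energy? The starting convention comes next: what follows is electronic energy at ωB97M-V/def2-TZVP on geometries from B3LYP-D3(BJ)/def2-SVP in the gas phase, with each barrier counted from the separated molecules, wherever nothing else is named. With that convention, the saddle point carries an 18.4 kcal/mol barrier in electronic energy above the separated molecules at ωB97M-V/def2-TZVP//B3LYP-D3(BJ)/def2-SVP in the gas phase.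

What does the zero-point energy do to this number? It brings the barrier to a 19.6 kcal/mol barrier in electronic energy with zero-point energy above the separated molecules at ωB97M-V/def2-TZVP//B3LYP-D3(BJ)/def2-SVP in the gas phase. Read at the second level of the calculation, the barrier, counted from the separated molecules, rises by 1.2 kcal/mol when electronic energy with zero-point energy takes the place of electronic energy at B3LYP-D3(BJ)/def2-SVP in the gas phase. Does enthalpy move it any further? Enthalpy gives an 18.7 kcal/mol barrier in enthalpy above the separated molecules at ωB97M-V/def2-TZVP//B3LYP-D3(BJ)/def2-SVP in the gas phase. At the second level, the barrier, counted from the separated molecules, moves by 0.3 kcal/mol when enthalpy takes the place of electronic energy at B3LYP-D3(BJ)/def2-SVP in the gas phase: the two values count as about the same.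

What happens once free energy replaces enthalpy? Free energy gives a 31.0 kcal/mol barrier in free energy (harmonic, 1 atm) above the separated molecules at ωB97M-V/def2-TZVP//B3LYP-D3(BJ)/def2-SVP in the gas phase. At the second level, the barrier, counted from the separated molecules, rises by 12.6 kcal/mol when free energy (harmonic, 1 atm) takes the place of electronic energy at B3LYP-D3(BJ)/def2-SVP in the gas phase. How much depends on the treatment of the low modes? Treated after Grimme, they give a 31.3 kcal/mol barrier in free energy (low modes after Grimme, 1 atm) above the separated molecules at ωB97M-V/def2-TZVP//B3LYP-D3(BJ)/def2-SVP in the gas phase. Here too, at the second level, the barrier, counted from the separated molecules, rises by 12.9 kcal/mol when free energy (low modes after Grimme, 1 atm) takes the place of electronic energy at B3LYP-D3(BJ)/def2-SVP in the gas phase.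

The choice of standard state remains open. The standard state of a free energy for dissolved molecules is a reference concentration of each species, which takes the place of a reference pressure. Does that choice change the number? In the harmonic treatment, the reference concentration gives a 29.1 kcal/mol barrier in free energy (harmonic, 1 M) above the separated molecules at ωB97M-V/def2-TZVP//B3LYP-D3(BJ)/def2-SVP in the gas phase. With the low modes after Grimme, the same reference gives a 29.4 kcal/mol barrier in free energy (low modes after Grimme, 1 M) above the separated molecules at ωB97M-V/def2-TZVP//B3LYP-D3(BJ)/def2-SVP in the gas phase.

Where does the step lead? The step shows a -65.7 kcal/mol reaction energy in electronic energy between the minima at the two ends of the path at ωB97M-V/def2-TZVP//B3LYP-D3(BJ)/def2-SVP in the gas phase. The path shows a -63.4 kcal/mol reaction energy in electronic energy between the minima at the two ends of the path at B3LYP-D3(BJ)/def2-SVP in the gas phase.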